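I look first at the bonds that change in this step: `[Au+:1]<-1(<-[C:4]2N(c3c(C(C)C)cccc3C(C)C)C=CN2c2c(C(C)C)cccc2C(C)C)<-[C:3](#[C:2]1C)c1c([NH2:5])nc(=O)n([C@H]2[C@@H]([C@@H](CO)OC2)CO)c1>>[Au:1]([C:3]1=[C:2](C)[NH2+:5]c2nc(=O)n(cc21)[C@H]1[C@H](CO)[C@@H](CO)OC1)<-[C:4]1N(C=CN1c1c(C(C)C)cccc1C(C)C)c1c(cccc1C(C)C)C(C)C`. As the drawing has it, C2-N5 forms, and Au1-C2 breaks. A neural network potential named OrbMol v2 produced the structures and energies. Now I read the metal. The ligands of Au1 at the start include a bis(diisopropylphenyl) imidazolylidene carbene. The other ligand is an alkyne, held side-on through C2 and C3. C2 carries a methyl group. C3 is bonded to a pyrimidinone ring, and the ring carbon beside that position carries the amino group, N5. An oxolane ring with its hydroxymethyl groups sits on a ring nitrogen of the pyrimidinone. The complex is a cation with one charge, treated without a counterion. In the end drawing, Au1 holds C3 and the carbene carbon C4, and N5 carries the positive charge inside the new ring. What happens here is the closure of a five-membered ring by a neighbouring heteroatom on a gold-bound alkyne. The drawing leaves the shape open, and I ask about it point by point. How far does gold move from C2? In the reactant form Au1-C2 is 2.23 Å, at the saddle point 2.80 Å, in the product form 3.07 Å. What happens on the C3 side? Au1-C3 passes from 2.22 Å in the reactant form to 2.07 Å at the transition state and to 2.04 Å in the product form. How far along is the new link at the saddle? At the transition state C2-N5 is 2.22 Å, in the product form 1.53 Å. What becomes of the alkyne link? In the reactant form C3-C2 is 1.23 Å, at the saddle point 1.27 Å, in the product form 1.34 Å. How does gold sit on C3 relative to C2? The angle Au1-C3-C2 reads 111° in the transition structure, against 74° in the reactant form and 130° in the product form. Does the carbene stay opposite C3? The angle C4-Au1-C3 is 175° at the saddle and 176° in the product form. Now I ask what the step costs and where it ends. OrbMol v2 aims to copy ωB97M-V/def2-TZVPD, and a small network taught at this level on similar steps corrected its electronic energies. Zero-point energy is left out of the electronic energies. Numbers mean gas-phase electronic energy, counted from the starting minimum. The path crosses a saddle point 21.2 kcal/mol above the start. The path was followed from a single initial conformer. The second minimum sits 3.3 kcal/mol above the first. The end point carries a barrier that comes to 17.9 kcal/mol for the way back. The remaining steps of the cycle were not calculated.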